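Study notes, starting with the groups at the reacting atoms as the drawing has them: `F[C:4]F.O=C1CC[CH:7]=[C:3]1Br>>O=C1CC[C@@H:7]2[C:4](F)(F)[C@:3]12Br`. As drawn, from left to right, this step is an addition of a singlet carbene to an alkene (cyclopropanation).

The left side holds two molecules. One is `F[C:4]F`, difluorocarbene: a single carbon, C4, with both fluorines on it and just two bonds in all. The other is `O=C1CC[CH:7]=[C:3]1Br`, a bromocyclopentenone, which is a ketone built on a five-membered ring. Its ring double bond is C7-C3. Bromine sits on C3, and the carbonyl carbon is attached to C3, which puts the ketone group right next to the reacting double bond. C7 carries one hydrogen. C3 carries none.

The right side holds one molecule, `O=C1CC[C@@H:7]2[C:4](F)(F)[C@:3]12Br`. Two new carbon-carbon bonds are drawn there, both to the carbene carbon: C4-C7 forms and C4-C3 forms. C7-C3 drops to a single bond, and no bond is gone outright from the drawing. C4 ends with four bonds. The product has a three-membered ring fused to the ketone's ring, and the two rings share one edge. C3 and C7 are the two fusion carbons, and each is drawn with a defined configuration, which the flat double bond of the reactant did not have at those atoms.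

The geometries, the harmonic frequencies and the energies all come from one level, B3LYP-D3(BJ)/def2-SVP in the gas phase; the class is one in which two molecules become one; for both reaction energies the reactant side's energy is taken off the product side's: a difference between the separate, relaxed molecules of the two sides. The electronic reaction energy of this step, -47.8 kcal/mol, becomes -43.9 kcal/mol with zero-point energy: the correction amounts to +3.9 kcal/mol. The correction is a change in zero-point energy, the energy that every vibration keeps even at absolute zero: two molecules end as one, so free motion has turned into further vibrations, and the product side holds more zero-point energy. Over 22,029 computed steps of every class in which two molecules become one (up to 28 non-hydrogen atoms), the correction has a median of +4.5 kcal/mol, and four in five lie between +3.4 kcal/mol and +5.6 kcal/mol; for a step whose class is not counted, that gives: electronic reaction energy plus 4.5 kcal/mol, margin 1.1 kcal/mol. That count is mostly of cycloadditions, though, and a whole class of any kind can lie outside its margin. In this class by itself 134 steps are counted: a median correction of +4.0 kcal/mol, with four in five from +3.6 kcal/mol to +4.3 kcal/mol; the step told here stands inside that range. With the class known, add 4.0 kcal/mol to a further step's electronic reaction energy to get the one with zero-point energy, with a margin of 0.4 kcal/mol (how far that range reaches from its median); it is the correction's spread that the margin measures: how accurate the reaction energy is at this level is another matter. For this step the count of molecules alone leads to -43.3 kcal/mol, the calculation to -43.9 kcal/mol: a gap of 0.6 kcal/mol, inside the count's margin of 1.1 kcal/mol. Worked with the class's median, -47.8 kcal/mol plus 4.0 kcal/mol comes to -43.8 kcal/mol, 0.1 kcal/mol from the computed -43.9 kcal/mol, inside the class's margin of 0.4 kcal/mol; of the two the class's rule lands nearer.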